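Which bonds have to be made and broken in `CC(C)C[C@H]1C[C@@:6]2(C)[N:9]=[CH:8][C@@H:5]1[N:1]=[N:4]2>>CC(C)C[C@H]1C[C:6](C)=[N:9][CH:8]=[CH:5]1.[N:1]#[N:4]`? Two bonds break, C6-N4 and N1-C5, and no new bond forms between atoms that are apart in the reactant. As drawn, from left to right, this step is a retro-Diels-Alder loss of dinitrogen from the bridged adduct of an azine and an alkene or allene. What is the reactant, then? It is a bicyclic molecule with two bridgeheads, C6 and C5, joined by three bridges of two atoms each. One bridge is the azo unit, N1 doubly bonded to N4; one is the imine unit, N9 doubly bonded to C8; the third is a methylene carbon and the ring carbon that carries the isobutyl group. What sits at the reacting atoms? C6 bears a methyl group, the methylene carbon, N9 and N4. C5 bears one hydrogen, C8, N1 and the isobutyl-bearing carbon. And what comes out? N1 and N4 end as dinitrogen, `[N:1]#[N:4]`, where N4-N1 rises to a triple bond. The other product, `C[C:6]1=[N:9][CH:8]=[CH:5][C@@H](CC(C)C)C1`, is a six-membered ring with one nitrogen: C6-N9 rises to a double bond, C5-C8 rises to a double bond, and C8-N9 drops to a single bond. C6 and C5 each now have three neighbours. One level throughout, B3LYP-D3(BJ)/def2-SVP, gas phase, geometries and harmonic frequencies included; in this class one molecule passes through the saddle point; each barrier is taken from the reactant at its lowest located minimum. To the electronic barrier is added the change in zero-point energy, the energy that a molecule's vibrations keep even at absolute zero. With zero-point energy the barrier of this step reads 5.4 kcal/mol, in electronic energy 7.3 kcal/mol: they differ by the correction, -1.9 kcal/mol. Over 562 counted steps of the class: a median correction of -1.9 kcal/mol, -2.0 kcal/mol to -1.7 kcal/mol for four in five; this step's correction lies inside that range. On a further step of the class take 1.9 kcal/mol off the electronic barrier and keep a margin of 0.2 kcal/mol: that held in at least four of five counted steps. Here: 7.3 kcal/mol less 1.9 kcal/mol leaves 5.4 kcal/mol, against 5.4 kcal/mol computed: 0.0 kcal/mol apart, inside the margin.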